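`CC(=O)/[CH:3]=[S+:9]/[O-:5].C[C:8]#[C:4]c1ccoc1`

On the sulfine, C3 carries an acetyl group and one hydrogen and is double-bonded to S9; S9 in turn carries O5, with a formal positive charge on S9 and a formal negative charge on O5. On the alkyne, the triple bond joins C8, which bears a methyl group, to C4, which bears a furan ring. The reaction as drawn is `CC(=O)/[CH:3]=[S+:9]/[O-:5].C[C:8]#[C:4]c1ccoc1>>CC(=O)[C@H:3]1[S:9][O:5][C:4](c2ccoc2)=[C:8]1C`. The step drawn here, read from left to right, is a 1,3-dipolar cycloaddition of a sulfine (a thiocarbonyl oxide) to an alkyne. This sulfine has two forms, and this step starts from the one with the larger group on carbon across from the oxygen; its barrier and reaction energy count from that form alone.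

Reading across the arrow, C3 finds a new partner in C8 and O5 a new partner in C4: two bonds form, C3-C8 and O5-C4. The atoms C3, S9, O5, C4 and C8 thus make up the ring of the product, a ring of five atoms with sulfur and oxygen next to each other. The methyl-bearing C8 therefore ends up beside the acetyl-bearing C3, and the furan-bearing C4 beside O5. C3-S9 drops to a single bond, and the triple bond C8-C4 is drawn as a double bond in the product. S9-O5 is drawn as a single bond on both sides of the arrow, and the formal charges on S9 and O5 are gone from the product. The hydrogen stays on C3, and the acetyl group and the furan ring keep their drawn bonds. The structures leave open where the transition state lies, how high the barrier stands and how far the new bonds have come there.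

Throughout, the level is B3LYP-D3(BJ)/def2-SVP in the gas phase, the energies are given in electronic energy and a barrier is counted from the complex of the two partners, unless something else is named. Charges are IAO charges and bond orders are Wiberg bond orders in the IAO basis.

Where does the transition state lie? The transition state comes at 37% of the stretch of the path in which the bonds change. There the reacting atoms form a ring of five atoms, and the shape is s-trans: the oxygen of the non-reacting carbonyl group on C3 lies on the side of its bond to C3 away from the double bond C3-S9. The atoms to look at are C3 and C8, and O5 and C4. At 37% of the stretch of the path in which the bonds change, the electronic energy at B3LYP-D3(BJ)/def2-SVP in the gas phase is 21.5 kcal/mol above the complex of the two partners, with C3-C8 at 2.17 Å (bond order 0.36), O5-C4 at 2.24 Å (0.26).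

How high is the barrier? The calculation arrives at a barrier that comes to 21.5 kcal/mol in electronic energy above the complex of the two partners at B3LYP-D3(BJ)/def2-SVP in the gas phase. Beside it stands a barrier that comes to 29.0 kcal/mol in electronic energy above the complex of the two partners at ωB97M-V/def2-TZVP//B3LYP-D3(BJ)/def2-SVP in the gas phase.

How far has the making of the new bonds come at the transition state? At the transition state the two forming bonds stand, on average, at 31% of their change in bond order; under 40% counts as early and over 60% as late, so it is early; the per cent of the stretch measures something else, the place on the way. The path runs in one stage.

C3, C8, O5 and C4 are again the atoms to look at. At 97% of the stretch of the path in which the bonds change, the electronic energy at B3LYP-D3(BJ)/def2-SVP in the gas phase is 29.3 kcal/mol below the complex of the two partners, with C3-C8 at 1.57 Å (bond order 0.96), O5-C4 at 1.47 Å (0.95). The point at 97% of that stretch is not the path's end: its energy stands 22.6 kcal/mol above the minimum at the product end of the path. The step shows a reaction energy that comes to -51.9 kcal/mol in electronic energy between the minima at the two ends of the path at B3LYP-D3(BJ)/def2-SVP in the gas phase. The def2-SVP basis is too small for the bonds of oxidised sulfur. On the same geometries the more reliable ωB97M-V/def2-TZVP gives this step a reaction energy of -45.2 kcal/mol.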